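`C[Si](C)(C)c1cccc[c:3]1[O:5][C:1](C)=[S:7]`

C3-S7 has to be made and C3-O5 has to be broken in `C[Si](C)(C)c1cccc[c:3]1[O:5][C:1](C)=[S:7]>>C[Si](C)(C)c1cccc[c:3]1[S:7][C:1](C)=[O:5]`. The step drawn here, read from left to right, is a 1,3 shift of an aryl group from oxygen to sulfur in O-aryl thiono compounds.

What is the starting molecule? It is a benzene ring with a trimethylsilyl group, a silicon atom with three methyl groups, on one carbon. The ring carbon beside that one is C3.

What sits at the atoms that react? C3 has its two ring neighbours and carries O5. O5 links C3 to C1. C1 has three neighbours: O5, a methyl carbon, and S7, which it holds by a double bond. S7 has no other partner. The reacting set is therefore C3, O5, C1 and S7.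

What is new in the product? C3 now bears S7 through the new bond C3-S7, and O5 is lost from the ring. C1-S7 drops to a single bond and O5-C1 rises to a double bond, which leaves O5 as a carbonyl oxygen and S7 as the bridge between the ring and C1.

Geometries from B3LYP-D3(BJ)/def2-SVP; on them electronic energies in the gas phase, barriers from the reactant at its lowest located minimum. 41.5 kcal/mol at B3LYP-D3(BJ)/def2-SVP, 43.9 kcal/mol at ωB97M-V/def2-TZVP: this step's barrier moves by +2.4 kcal/mol between the two. Among the 253 steps of its class computed alike the median move is +1.6 kcal/mol; between +1.0 kcal/mol and +2.2 kcal/mol lie eight of ten: this step lies over the upper end of that span. For a next step computed alike expect the barrier at ωB97M-V/def2-TZVP within 0.6 kcal/mol of its barrier at B3LYP-D3(BJ)/def2-SVP plus the class's median: eight of ten or more of the counted steps lay inside. Taken as it is, this step's barrier at B3LYP-D3(BJ)/def2-SVP misses the one at ωB97M-V/def2-TZVP by 2.4 kcal/mol; adding the median gives 43.1 kcal/mol and leaves 0.8 kcal/mol: outside the allowance. This step is itself among the 253 steps counted.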